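`Fc1cccc([CH2:1][OH:6])c1.C/[CH:3]=[N:9]/C>>Fc1cccc([CH:1]=[O:6])c1.C[CH2:3][NH:9]C`

`FC(F)[CH2:1][OH:6].C/[CH:3]=[N:9]/C>>FC(F)[CH:1]=[O:6].C[CH2:3][NH:9]C`

Each of the two reactions drawn here, read from left to right, is an uncatalysed transfer of two hydrogens from an alcohol to an imine.

The one change between the two structures is the group on C1: a benzene ring with a fluorine at the meta position in the 3-fluorophenyl member, and a carbon bearing two fluorines and one hydrogen in the difluoromethyl member. The rest of the drawing is common to both. The alcohol is primary: C1 holds H1 and the oxygen O6, and O6 holds H6. The imine is the same molecule in both reactions, with a double bond between C3 and N9; C3 also bears a methyl group and one hydrogen, and N9 bears a methyl group. Each reaction passes both hydrogens from the alcohol to the imine. H1-C1 breaks and H1-C3 forms; O6-H6 breaks and H6-N9 forms. C1-O6 rises to a double bond, and C3-N9 drops to a single bond. The changed group is bonded directly to C1, a reacting atom, and it lies two bonds from O6. Each reaction gives an aldehyde, with C1 as its carbonyl carbon and the group still in place, and the same secondary amine, with an ethyl group and a methyl group on N9.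

The level B3LYP-D3(BJ)/def2-SVP and the gas phase hold for every barrier here; each structure is optimised at B3LYP-D3(BJ)/def2-SVP, and the harmonic frequencies are computed on it at the same level; gaps of 1.0 kcal/mol or less are left uncalled; both members' barriers are counted from the separated molecules; a free energy here means 298.15 K and an ideal gas at 1 atm for every molecule; the free energy, unlike the electronic energy, counts that two separate molecules give up free motion to reach one saddle point. In electronic energy the calculation gives 15.7 kcal/mol for the 3-fluorophenyl member and 17.1 kcal/mol for the difluoromethyl member; the 3-fluorophenyl member's is the lower by 1.4 kcal/mol. In free energy the barrier is 26.5 kcal/mol for the 3-fluorophenyl member and 28.3 kcal/mol for the difluoromethyl member; between the two lies a gap of 1.8 kcal/mol, the 3-fluorophenyl member being the lower. The change from electronic energy to free energy moves the 3-fluorophenyl member's barrier by +10.8 kcal/mol and the difluoromethyl member's by +11.2 kcal/mol; the difluoromethyl member's barrier less the 3-fluorophenyl member's makes a gap of +1.4 kcal/mol before the change and of +1.8 kcal/mol after, a move of 0.4 kcal/mol. Across 166 counted pairs of 154 reactions in this class, a gap moves by 0.5 kcal/mol in the median where a barrier moves by 10.4 kcal/mol (sizes alone), and by 0.9 kcal/mol or less in eight pairs of ten; where the gap is called in electronic energy, in 95 pairs, the order holds in free energy in 77, turns in none and is too close to call in 18; this pair is one of those counted. For a further pair of this class, the gap in free energy is estimated as the gap in electronic energy, plus or minus 0.9 kcal/mol in eight cases of ten; a single barrier is another matter: its median move, 10.4 kcal/mol, is at least twice the gap's, 0.5 kcal/mol; what is counted is how the change of the kind of energy carries through a pair, not the error of the harmonic treatment. For this pair the gap's move is 0.4 kcal/mol: within the 0.9 kcal/mol of eight in ten; and the order stands: the lower barrier is the 3-fluorophenyl member's in electronic energy and in free energy.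

How often such an estimate holds was counted on some computed cases of the class; for further cases it may hold less often.

B3LYP-D3(BJ)/def2-SVP puts the electronic barriers too low: on the same geometries ωB97M-V/def2-TZVP gives 26.3 kcal/mol for the 3-fluorophenyl member and 28.2 kcal/mol for the difluoromethyl member.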